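Groups first, as drawn in `C[C:2]1=[C:9](c2ccoc2)[CH2:8]S[CH2:7]1>>C[c:2]1[c:9](-c2ccoc2)[cH:8]s[cH:7]1.[H][H]`: the ring sulfur has a methylene carbon on each side, C7 and C8, and these carry the two hydrogens that react, H7 on C7 and H8 on C8. The step drawn here, read from left to right, is a loss of dihydrogen from a five-membered ring (a 1,4-elimination across the ring). The reactant has one carbon-carbon double bond in its ring, C9-C2. C7 is bonded to C2, which bears a methyl group, and C8 is bonded to C9, which bears a furan ring. The C7-H7 bond breaks and the C8-H8 bond breaks, while H8-H7 forms, and the two hydrogens leave as `[H][H]`. C9-C2 drops to a single bond, C8-C9 rises to a double bond and C2-C7 rises to a double bond. The ring product `C[c:2]1[cH:7]s[cH:8][c:9]1-c1ccoc1` is a thiophene with its new double bonds at C8-C9 and C2-C7, and C7 and C8 now each bear one hydrogen. The geometries come from B3LYP-D3(BJ)/def2-SVP; the barriers, electronic energies in the gas phase, count from the reactant at its lowest located minimum. -1.1 kcal/mol: by so much this step's barrier moves from M06-2X/def2-TZVP, 64.4 kcal/mol, to ωB97M-V/def2-TZVP, 63.3 kcal/mol. Computed alike, 266 steps of its class show a median move of -1.1 kcal/mol; between -1.7 kcal/mol and -0.9 kcal/mol fall eight of ten moves: this step lies inside that span. The ωB97M-V/def2-TZVP barrier of a next step computed alike is estimated from its M06-2X/def2-TZVP barrier by adding the class's median, and 0.6 kcal/mol is the allowance: for eight of ten or more of the counted steps the allowance was enough. The bare distance between this step's two barriers is 1.1 kcal/mol; after the median is added the sum, 63.3 kcal/mol, stands 0.0 kcal/mol away, within the allowance. This step belongs to the 266 steps counted.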